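We start from the drawing, `O=C[C:1]([CH:8]=[CH2:4])=[CH2:6].C/[N:9]=[CH:5]/C1OCCO1>>C[N:9]1[CH2:4][CH:8]=[C:1](C=O)[CH2:6][C@H:5]1C1OCCO1`, where a formyl group sits on C1 of the diene and a 1,3-dioxolan-2-yl group sits on C5 of the imine. Our second imine, `CC/[CH:5]=[N:9]/C`, has an ethyl group on C5, and the diene `[CH2:4]=[CH:8][C:1](=[CH2:6])C=O` stays as it is. The group we change stands directly on C5, an atom that gains a bond. The ring on the board has six atoms: N9, C4, C8, C1, C6 and C5. As drawn, C6-C5 and C4-N9 form, C5-N9, C1-C6 and C4-C8 drop to single bonds, and C1-C8 rises to a double bond.

What might the change of group do to the barrier? The forecaster reasoned that the formyl group would leave the diene electron-poor, with the imine as the electron-rich partner. It reasoned that a group giving density to C5 should bring the barrier down and that a group pulling density away should push it up. The forecaster judged that the ethyl group would act as a mild donor, while the two oxygens next to C5 would pull density away by induction. The forecaster concluded that the ethyl member would have the lower barrier and that the gap would be a clear one.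

Here the level is ωB97M-V/def2-TZVP//B3LYP-D3(BJ)/def2-SVP in the gas phase, energies are told in electronic energy and a barrier is measured from the separated molecules, save where something else is named. The blind forecast that the ethyl member would have the lower barrier does not hold: the barrier in electronic energy above the separated molecules at ωB97M-V/def2-TZVP//B3LYP-D3(BJ)/def2-SVP in the gas phase for the 1,3-dioxolan-2-yl member, 18.9 kcal/mol, is lower than that for the ethyl member, 22.0 kcal/mol. As for the size, the blind forecast of 2.0 kcal/mol for the gap by which the ethyl member would lie below the other, both barriers taken in electronic energy above the separated molecules at ωB97M-V/def2-TZVP//B3LYP-D3(BJ)/def2-SVP in the gas phase, came out 5.1 kcal/mol too large. Setting the two members on one line, the barrier in electronic energy above the separated molecules at ωB97M-V/def2-TZVP//B3LYP-D3(BJ)/def2-SVP in the gas phase of the ethyl member lies 3.1 kcal/mol above that of the 1,3-dioxolan-2-yl member.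

Now we look at each transition state, bond by bond. We begin at the carbon that carries the group, with its new bond to C6. There, C6-C5 at the transition state of the 1,3-dioxolan-2-yl member, 2.26 Å, is shorter than that bond at the transition state of the ethyl member, 2.33 Å. Then we cross the ring to the new bond on nitrogen, where C4-N9 at the transition state of the 1,3-dioxolan-2-yl member, 2.11 Å, is longer than that bond at the transition state of the ethyl member, 2.02 Å.

To follow each bond's progress, we note that bond orders are Wiberg bond orders in the IAO basis, at B3LYP-D3(BJ)/def2-SVP. The two members are about the same in the share of its change in bond order that C6-C5 has made and the share of its change in bond order that C4-N9 has made, all at the transition state. In the 1,3-dioxolan-2-yl case, we can add that at the transition state of the 1,3-dioxolan-2-yl member, C4-N9 and C6-C5 are about equally far along. Along the whole path, the transition state is early in both members.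

We go on to where the step ends, at the product ring, and there the reaction energy in electronic energy between the separate, relaxed molecules of the two sides at ωB97M-V/def2-TZVP//B3LYP-D3(BJ)/def2-SVP in the gas phase for the 1,3-dioxolan-2-yl member, -39.9 kcal/mol, is lower than that for the ethyl member, -36.7 kcal/mol. The two members also have a second pair of barriers in the calculation: the barrier in electronic energy above the separated molecules at B3LYP-D3(BJ)/def2-SVP in the gas phase for the ethyl member, 16.4 kcal/mol, is higher than that for the 1,3-dioxolan-2-yl member, 10.8 kcal/mol.

Which distance at the transition state goes with the lower barrier in this pair?

In this pair the lower barrier in electronic energy above the separated molecules at ωB97M-V/def2-TZVP//B3LYP-D3(BJ)/def2-SVP in the gas phase goes with the shorter C6-C5 distance at the transition state.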